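Notes to self on the sulfur dioxide loss from `COC[C@H:4]1[CH:1]=[CH:2][CH2:6][S:5]1(=O)=O`. The bonds in play: C4-S5 breaks and C6-S5 breaks. Those are the two links that hold S5 in the five-membered ring. Inside the carbon chain, C4-C1 rises to a double bond, C2-C6 rises to a double bond, and C1-C2 drops to a single bond. With labels the whole thing is `COC[C@H:4]1[CH:1]=[CH:2][CH2:6][S:5]1(=O)=O>>COC/[CH:4]=[CH:1]\[CH:2]=[CH2:6].O=[S:5]=O`. What leaves the ring is `O=S=O`, and what remains is the open diene `[CH2:6]=[CH:2]/[CH:1]=[CH:4]\COC`, still carrying the methoxymethyl group on C4.

All structures used below, the saddle point and the minima on both sides of it, were optimised at B3LYP-D3(BJ)/def2-SVP in the gas phase. The other levels are single points on those structures. Open questions for this page: how high is the barrier at the geometry's own level, what does each other level give for it, and how large is each shift against the starting value?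

Convention before any energy: barriers are counted from the reactant at its lowest located minimum; unless something else is named they are given in electronic energy, in the gas phase, at B3LYP-D3(BJ)/def2-SVP.

At the geometry's own level the calculation gives a barrier in electronic energy above the reactant at its lowest located minimum at B3LYP-D3(BJ)/def2-SVP in the gas phase that comes to 23.6 kcal/mol. Across the step it finds a reaction energy in electronic energy between the separate, relaxed molecules of the two sides at B3LYP-D3(BJ)/def2-SVP in the gas phase that comes to 10.4 kcal/mol.

Now the level of the same name without the dispersion term. Here going from B3LYP-D3(BJ)/def2-SVP to B3LYP/def2-SVP//B3LYP-D3(BJ)/def2-SVP, in electronic energy in the gas phase, moves the barrier, counted from the reactant at its lowest located minimum, by 0.1 kcal/mol, which counts as about the same. The value itself is a barrier in electronic energy above the reactant at its lowest located minimum at B3LYP/def2-SVP//B3LYP-D3(BJ)/def2-SVP in the gas phase that comes to 23.5 kcal/mol.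

Next, the same family with the Pople basis set. The single points yield a barrier in electronic energy above the reactant at its lowest located minimum at B3LYP/6-31G(d)//B3LYP-D3(BJ)/def2-SVP in the gas phase that comes to 26.1 kcal/mol. Against the starting level, going from B3LYP-D3(BJ)/def2-SVP to B3LYP/6-31G(d)//B3LYP-D3(BJ)/def2-SVP, in electronic energy in the gas phase, raises the barrier, counted from the reactant at its lowest located minimum, by 2.5 kcal/mol.

Then the two Minnesota levels, one basis set after the other. With the Pople basis set I note a barrier in electronic energy above the reactant at its lowest located minimum at M06-2X/6-31G(d)//B3LYP-D3(BJ)/def2-SVP in the gas phase that comes to 35.0 kcal/mol, and going from B3LYP-D3(BJ)/def2-SVP to M06-2X/6-31G(d)//B3LYP-D3(BJ)/def2-SVP, in electronic energy in the gas phase, raises the barrier, counted from the reactant at its lowest located minimum, by 11.4 kcal/mol. The reaction energy there is a reaction energy in electronic energy between the separate, relaxed molecules of the two sides at M06-2X/6-31G(d)//B3LYP-D3(BJ)/def2-SVP in the gas phase that comes to 18.7 kcal/mol. With the triple-zeta basis set, going from B3LYP-D3(BJ)/def2-SVP to M06-2X/def2-TZVP//B3LYP-D3(BJ)/def2-SVP, in electronic energy in the gas phase, raises the barrier, counted from the reactant at its lowest located minimum, by 13.4 kcal/mol.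

The remaining level is the range-separated one. For it, going from B3LYP-D3(BJ)/def2-SVP to ωB97X-D/def2-SVP//B3LYP-D3(BJ)/def2-SVP, in electronic energy in the gas phase, raises the barrier, counted from the reactant at its lowest located minimum, by 8.9 kcal/mol.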